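What do the drawn structures alone say? In the diene `Br[C:7]([CH:3]=[CH2:8])=[CH2:1]` a bromine sits on C7, an inner carbon of the four-carbon chain, while the two ends, C1 and C8, are plain methylene groups. In the partner `O=C/[CH:4]=[CH:2]/Cl` the double bond C2-C4 carries a chlorine on C2 and an aldehyde group on C4, on opposite sides of that bond. The product `O=C[C@@H:4]1[CH2:1][C:7](Br)=[CH:3][CH2:8][C@H:2]1Cl` is a six-membered carbocycle.

Which bonds must change to get there? C8-C2 forms and C1-C4 forms. C8-C3 drops to a single bond, C7-C1 drops to a single bond, and C2-C4 drops to a single bond. C3-C7 rises to a double bond, and the bromine on C7 ends up on that new double bond. The aldehyde carbon stays attached to C4 and the chlorine to C2, now on neighbouring ring carbons.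

What does the saddle point look like? There the reacting atoms form a ring of six atoms, the diene is s-cis, and the approach is exo.

How high is the barrier, and how does the number depend on the level named beside it? Before any energy can be quoted, the convention has to be fixed: the level is B3LYP-D3(BJ)/def2-SVP in the gas phase and the energies are given in electronic energy, unless something else is named; a barrier is counted from the separated molecules. The saddle point and the minima on both sides were optimised at that level; every other level is a single point on those geometries.

What does it do to the barrier to keep a related name and take the other small basis set? The answer of the calculation is that in electronic energy in the gas phase, the change from B3LYP-D3(BJ)/def2-SVP to B3LYP/6-31G(d)//B3LYP-D3(BJ)/def2-SVP raises the barrier, counted from the separated molecules, by 9.5 kcal/mol (this shift includes the effect of dropping the dispersion correction).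

What follows with a different name on that same small basis set? Here, in electronic energy in the gas phase, the change from B3LYP-D3(BJ)/def2-SVP to M06-2X/6-31G(d)//B3LYP-D3(BJ)/def2-SVP raises the barrier, counted from the separated molecules, by 2.3 kcal/mol. And with the triple-zeta basis set under that name? In that case, in electronic energy in the gas phase, the change from B3LYP-D3(BJ)/def2-SVP to M06-2X/def2-TZVP//B3LYP-D3(BJ)/def2-SVP raises the barrier, counted from the separated molecules, by 6.4 kcal/mol.

Two range-separated levels remain to be asked about. For the one with the triple-zeta basis set, in electronic energy in the gas phase, the change from B3LYP-D3(BJ)/def2-SVP to ωB97M-V/def2-TZVP//B3LYP-D3(BJ)/def2-SVP raises the barrier, counted from the separated molecules, by 7.0 kcal/mol. For the other, in electronic energy in the gas phase, the change from B3LYP-D3(BJ)/def2-SVP to ωB97X-D/def2-SVP//B3LYP-D3(BJ)/def2-SVP raises the barrier, counted from the separated molecules, by 4.3 kcal/mol.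

Which barriers stand behind these shifts? Set side by side, on the geometries optimised at B3LYP-D3(BJ)/def2-SVP, the saddle point's and those of the minima on both sides, the barrier in electronic energy above the separated molecules in the gas phase comes to 11.9 kcal/mol at B3LYP-D3(BJ)/def2-SVP, 21.4 kcal/mol at B3LYP/6-31G(d), 14.2 kcal/mol at M06-2X/6-31G(d), 18.4 kcal/mol at M06-2X/def2-TZVP, 19.0 kcal/mol at ωB97M-V/def2-TZVP and 16.2 kcal/mol at ωB97X-D/def2-SVP.

How does the energy of reaction read at these levels? The geometry's own level yields a -47.7 kcal/mol reaction energy in electronic energy between the separate, relaxed molecules of the two sides at B3LYP-D3(BJ)/def2-SVP in the gas phase. The single points start with a -38.6 kcal/mol reaction energy in electronic energy between the separate, relaxed molecules of the two sides at B3LYP/6-31G(d)//B3LYP-D3(BJ)/def2-SVP in the gas phase. Next comes a -53.6 kcal/mol reaction energy in electronic energy between the separate, relaxed molecules of the two sides at M06-2X/6-31G(d)//B3LYP-D3(BJ)/def2-SVP in the gas phase. The triple-zeta companion has a -46.2 kcal/mol reaction energy in electronic energy between the separate, relaxed molecules of the two sides at M06-2X/def2-TZVP//B3LYP-D3(BJ)/def2-SVP in the gas phase. Then there is a -48.5 kcal/mol reaction energy in electronic energy between the separate, relaxed molecules of the two sides at ωB97M-V/def2-TZVP//B3LYP-D3(BJ)/def2-SVP in the gas phase. The remaining single point returns a -55.3 kcal/mol reaction energy in electronic energy between the separate, relaxed molecules of the two sides at ωB97X-D/def2-SVP//B3LYP-D3(BJ)/def2-SVP in the gas phase.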